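I start with the ring in which the bonds change, and for that I need the reaction as drawn: `O=C[C:9]([CH:6]=[CH2:5])=[CH2:3].Fc1cccc(C[CH:7]=[O:8])c1>>O=C[C:9]1=[CH:6][CH2:5][O:8][C@H:7](Cc2cccc(F)c2)[CH2:3]1`. At the saddle point the reacting atoms form a ring of six atoms: C3, C9, C6, C5, O8 and C7. The shape is endo. As drawn, from left to right, this step is a hetero-Diels-Alder reaction of a diene with a heterodienophile.

I read the bonds off the structures. Two bonds form. C3-C7 is a new bond. C5-O8 is a new bond. C7-O8 drops to a single bond. C3-C9 drops to a single bond. C6-C5 drops to a single bond. C9-C6 rises to a double bond. The aldehyde group on C9 stays in place. C7 keeps its methylene link to the fluorinated benzene ring. The product holds a six-membered ring with one oxygen in it, O8.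

Now the structures behind the energies. The saddle point and the minima on both sides were optimised at B3LYP-D3(BJ)/def2-SVP. Two other levels are single points on those geometries: B3LYP/6-31G(d) and M06-2X/def2-TZVP. I have two questions. What does going to each of these levels do to the barrier? And how high is the barrier at each level? Unless something else is named, barriers are counted from the separated molecules and given in electronic energy, in the gas phase, at B3LYP-D3(BJ)/def2-SVP.

I take the two single points in turn. The calculation finds that with B3LYP-D3(BJ)/def2-SVP as the reference, B3LYP/6-31G(d)//B3LYP-D3(BJ)/def2-SVP gives a barrier, counted from the separated molecules, that is 11.9 kcal/mol higher, in electronic energy in the gas phase. On to the second single point: with B3LYP-D3(BJ)/def2-SVP as the reference, M06-2X/def2-TZVP//B3LYP-D3(BJ)/def2-SVP gives a barrier, counted from the separated molecules, that is 7.2 kcal/mol higher, in electronic energy in the gas phase.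

So how high is the barrier itself? In the calculation, keeping the structures of the saddle point and of the minima on both sides as B3LYP-D3(BJ)/def2-SVP gave them, the barrier in electronic energy above the separated molecules in the gas phase is 14.8 kcal/mol at B3LYP-D3(BJ)/def2-SVP, 26.7 kcal/mol at B3LYP/6-31G(d) and 22.0 kcal/mol at M06-2X/def2-TZVP.

One question remains. Where do the two sides of the step lie at each level? The optimised minima give a reaction energy that comes to -32.7 kcal/mol between the separate, relaxed molecules of the two sides, in electronic energy at B3LYP-D3(BJ)/def2-SVP in the gas phase. From the first single point comes a reaction energy that comes to -26.2 kcal/mol between the separate, relaxed molecules of the two sides, in electronic energy at B3LYP/6-31G(d)//B3LYP-D3(BJ)/def2-SVP in the gas phase. The second single point gives a reaction energy that comes to -33.3 kcal/mol between the separate, relaxed molecules of the two sides, in electronic energy at M06-2X/def2-TZVP//B3LYP-D3(BJ)/def2-SVP in the gas phase.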